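Start with what the drawing tells you: `CC(=O)[CH:8]=[N+:7]=[N-:1].COC[C:4]#[C:3]C>>COC[C:4]1=[C:3](C)[C@H:8](C(C)=O)[N:7]=[N:1]1`. Which groups sit on the reacting atoms? C8 carries an acetyl group and one hydrogen, and it is bonded to N7, which is bonded to the end nitrogen N1. On the other partner, C3 carries a methyl group and C4 carries a methoxymethyl group. What has to change? On the right, C8-C3 and N1-C4 are new bonds. C8-N7 drops to a single bond, and C3-C4, a triple bond on the left, is drawn double on the right. The product ring holds five atoms: C3, C4, N1, N7 and C8.

The step drawn here, read from left to right, is a 1,3-dipolar cycloaddition of a diazo compound to an alkyne.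

What would you expect from the structures alone? The forecaster reasoned that the acetyl group on C8 would spread out the negative charge of the dipole. The forecaster judged the alkyne neither strongly activated nor strongly deactivated. The forecaster expected the transition state to lose conjugation between the carbonyl and the diazo unit. The forecaster concluded that the barrier should sit a bit above that of a simple diazoalkane with a terminal alkyne. For the energy of the whole step, the forecaster reasoned that two pi bonds would be traded for two new sigma bonds. The forecaster expected the lost acetyl conjugation to take back only part of that gain.

So how high is the saddle point? What follows is electronic energy at ωB97M-V/def2-TZVP on geometries from B3LYP-D3(BJ)/def2-SVP in the gas phase, with each barrier counted from the separated molecules, wherever nothing else is named. The calculation arrives at a barrier that comes to 18.5 kcal/mol in electronic energy above the separated molecules at ωB97M-V/def2-TZVP//B3LYP-D3(BJ)/def2-SVP in the gas phase. The blind forecast of 21.0 kcal/mol for the barrier in electronic energy above the separated molecules at ωB97M-V/def2-TZVP//B3LYP-D3(BJ)/def2-SVP in the gas phase proved 2.5 kcal/mol too high.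

Now hold the structures still and change the level. Keeping the structures of the saddle point and of the minima on both sides as B3LYP-D3(BJ)/def2-SVP gave them, the barrier in electronic energy above the separated molecules in the gas phase is 14.5 kcal/mol at B3LYP-D3(BJ)/def2-SVP, 21.1 kcal/mol at B3LYP/6-31G(d), 16.5 kcal/mol at M06-2X/6-31G(d), 21.3 kcal/mol at ωB97X-D/def2-TZVP and 18.5 kcal/mol at ωB97M-V/def2-TZVP. How far does each one move from the level that made the geometry? With B3LYP-D3(BJ)/def2-SVP as the reference, B3LYP/6-31G(d)//B3LYP-D3(BJ)/def2-SVP gives a barrier, counted from the separated molecules, that is 6.6 kcal/mol higher, in electronic energy in the gas phase. Next, with B3LYP-D3(BJ)/def2-SVP as the reference, M06-2X/6-31G(d)//B3LYP-D3(BJ)/def2-SVP gives a barrier, counted from the separated molecules, that is 2.0 kcal/mol higher, in electronic energy in the gas phase. And for the last pair, with B3LYP-D3(BJ)/def2-SVP as the reference, ωB97X-D/def2-TZVP//B3LYP-D3(BJ)/def2-SVP gives a barrier, counted from the separated molecules, that is 6.8 kcal/mol higher, in electronic energy in the gas phase.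

Where does the step lead?

The path has a -43.9 kcal/mol reaction energy in electronic energy between the minima at the two ends of the path at ωB97M-V/def2-TZVP//B3LYP-D3(BJ)/def2-SVP in the gas phase. The calculation also shows a -40.8 kcal/mol reaction energy in electronic energy between the minima at the two ends of the path at B3LYP-D3(BJ)/def2-SVP in the gas phase. The step has a -49.5 kcal/mol reaction energy in electronic energy between the separate, relaxed molecules of the two sides at ωB97M-V/def2-TZVP//B3LYP-D3(BJ)/def2-SVP in the gas phase. The blind forecast of -46.0 kcal/mol for the reaction energy in electronic energy between the separate, relaxed molecules of the two sides at ωB97M-V/def2-TZVP//B3LYP-D3(BJ)/def2-SVP in the gas phase proved 3.5 kcal/mol too high.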